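Begin with what is drawn, since it is the only thing that can be read without doubt: `c1cc(ccc1NC([CH:6]=[CH2:9])=O)NC(=O)Nc1ccc(cc1)-c1c2c(onc2nc(C)c1)N.c1(F)ccc(cc1)[C:5]#[N+:4][O-:7]>>c1(ccc(NC(Nc2ccc(-c3c4c(nc(C)c3)noc4N)cc2)=O)cc1)NC([C@@H:6]1[CH2:9][C:5](c2ccc(F)cc2)=[N:4][O:7]1)=O`. Read left to right, the step is a cycloaddition of a nitrile oxide to a terminal alkene. In the substrate, C6 carries the amide carbonyl group and C9 is the terminal methylene end of the alkene. In the fluorophenyl nitrile oxide, C5 carries the fluorophenyl ring and N4 stands between C5 and O7. Between the two sides C9-C5 forms and C6-O7 forms, C9-C6 turns into a single bond, and the C5-N4 triple bond turns into a double bond. In the product a ring closes through C6, C9, C5, N4 and O7.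

What has to be known beyond this drawing? What is the barrier, and how long is each forming bond at the transition state? The drawing gives none of these, so a forecast is worth testing. The forecaster had the drawings, the changing bonds, the method and the questions, and no number.

The forecaster reasoned that C9 should be the open end of the alkene and should carry its largest orbital coefficient. It expected C9-C5 to be the shorter forming bond at the saddle point. The forecaster reasoned that C6-O7 should be the longer one, with the carbonyl group on C6 and an oxygen end that should form its bond late. For the barrier, the aryl group on the dipole should cost a little energy, since linear conjugation would be disturbed as the dipole bends. The acrylamide acceptor should lower the barrier through better orbital matching. The amide hydrogen might offer a stabilising electrostatic contact to O7, and dispersion between the two rings should stabilise the transition state too. The forecaster inferred its figure for the barrier from these effects.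

What stands behind the numbers that test all this? OrbMol v2 (a neural network potential) supplied structures and energies. The potential was trained to match ωB97M-V/def2-TZVPD. Geometries and energies both include a correction from a small network taught on related steps at the potential's target DFT level. The measure is gas-phase electronic energy, from the isolated molecules. Charges and Wiberg bond orders are those of GFN2-xTB.

How do the two sides of the drawing compare in energy? They come out with a -52.7 kcal/mol reaction energy between the isolated, relaxed molecules of the two sides. That figure says nothing about the obstacle between them, so the next question is its height. The transition state carries a barrier of 10.3 kcal/mol. The blind forecast of 9.0 kcal/mol for the barrier ended up 1.3 kcal/mol too low. The path was followed from a single starting conformer.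

What of the existing bonds among the reacting atoms? The transition state shows a C9-C6 bond order of 1.65 in the transition structure, a C5-N4 bond order of 2.05 and an N4-O7 bond order of 1.40.

Now the carbon-carbon bond between the two partners. How much bond is present at the transition state, and what is the reference? The transition state shows a C9-C5 bond order of 0.28, and the product has a C9-C5 length of 1.51 Å at the product end of the path. The optimised saddle point shows C9-C5 of length 2.14 Å. The guess of 2.21 Å for C9-C5 was 0.07 Å too long.

The carbon-oxygen bond is the remaining question, and it needs the same numbers. The transition state shows a C6-O7 bond order of 0.17, and the product has C6-O7 measuring 1.44 Å at the path's end. The computed saddle point has C6-O7 at 2.29 Å. The forecast of 2.50 Å for C6-O7 ended up 0.21 Å too long. The drawing leaves out a hydrogen bond from a hydrogen on nitrogen to O7, present at the start and at the end.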